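Two bonds have to be broken and none made in `Brc1ccccc1[C:6]1=[CH:2][C:4](=[O:1])[C:10](=[O:5])[O:8]1>>Brc1ccccc1[C:6]([CH:2]=[C:4]=[O:1])=[O:8].[C-:10]#[O+:5]`: O8-C10 and C10-C4. As drawn, from left to right, this step is a loss of carbon monoxide from a furan-2,3-dione to an alpha-oxoketene. The reactant `[O:1]=[C:4]1[CH:2]=[C:6](c2ccccc2Br)[O:8][C:10]1=[O:5]` is a five-membered ring of O8, C6, C2, C4 and C10. C10 carries the exocyclic oxygen O5 and is bonded to the ring oxygen O8 and to C4, which carries the exocyclic oxygen O1. C2 bears one hydrogen, and C6 bears a phenyl ring with a bromine ortho to the point of attachment. With O8-C10 and C10-C4 broken, the ring is open and C10 and O5 are lost as carbon monoxide `[C-:10]#[O+:5]`, in which C10-O5 is drawn as a triple bond, with a formal negative charge on C10 and a formal positive charge on O5. The other product `[O:1]=[C:4]=[CH:2][C:6](=[O:8])c1ccccc1Br` is an open chain. O8 is now bonded to C6 alone, and O8-C6 rises to a double bond. C2-C6 drops to a single bond. C4-C2 rises to a double bond, which leaves C4 with double bonds to both C2 and O1, the ketene unit. Barriers are told in electronic energy, at B3LYP-D3(BJ)/def2-SVP; the zero of every barrier is the reactant at its lowest located minimum; the structures are the gas-phase ones throughout, and a solvent model is laid on them in single-point calculations. For this step a barrier of 28.8 kcal/mol in the gas phase stands beside one of 30.4 kcal/mol in a conductor-like polarizable continuum model of toluene, and the shift is +1.6 kcal/mol. Taking the 368 counted steps of the class together, the same change of medium shifts the barrier by +1.7 kcal/mol in the median, and by +0.9 kcal/mol to +2.0 kcal/mol in eight of ten; this step is one of the counted; it lies within that span. If a further step of this class is in question, to get the barrier in the conductor-like model of toluene, add 1.7 kcal/mol to the one in the gas phase; the margin on that is 0.8 kcal/mol, the farthest that the span runs from its median; the margin is as wide as the shift scatters in the class and says nothing of a model's accuracy. This step's barrier by the rule is 28.8 kcal/mol plus 1.7 kcal/mol, which is 30.5 kcal/mol, beside 30.4 kcal/mol computed in the conductor-like model of toluene, a distance of 0.1 kcal/mol, inside the margin; had nothing been added, 1.6 kcal/mol would lie between the two.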